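I read the groups on the reacting atoms off the reaction as drawn: `Clc1ccc([N:3]=[N+:9]=[N-:1])cc1.CO/[CH:2]=[CH:5]/C>>CO[C@@H:2]1[N:3](c2ccc(Cl)cc2)[N:9]=[N:1][C@H:5]1C`. N3 carries the chlorophenyl ring, with the chlorine para to the azide. N9 is the middle nitrogen and has the formal plus charge. N1 is the end nitrogen, with the formal minus charge and no substituent. On the other partner, C2 carries the methoxy group and C5 carries the methyl group. Each of these two carbons also keeps one hydrogen.

As drawn, from left to right, this step is a 1,3-dipolar cycloaddition of an azide to an alkene.

Two bonds form, N3-C2 and N1-C5. C2-C5 drops to a single bond, and N3-N9 drops to a single bond. In the product, C2, N3, N9, N1 and C5 make up a ring of five atoms. The methoxy group stays on C2, beside N3, and the methyl group stays on C5, beside N1.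

The saddle point and the minima on both sides were optimised at B3LYP-D3(BJ)/def2-SVP. Every other level here is a single point on those structures. How high is the barrier for this step? How far does that number differ from level to level? What does each level give for the reaction energy?

Energies are given in electronic energy at B3LYP-D3(BJ)/def2-SVP in the gas phase and a barrier is counted from the separated molecules, unless something else is named. I begin from a 12.2 kcal/mol barrier at B3LYP-D3(BJ)/def2-SVP in the gas phase, in electronic energy, above the separated molecules. Next I take the pair of levels that shares one functional and differs in basis set. The first of the pair gives a 16.4 kcal/mol barrier at M06-2X/6-31G(d)//B3LYP-D3(BJ)/def2-SVP in the gas phase, in electronic energy, above the separated molecules. The second gives an 18.1 kcal/mol barrier at M06-2X/6-311+G(d,p)//B3LYP-D3(BJ)/def2-SVP in the gas phase, in electronic energy, above the separated molecules. Two levels remain, and they share one basis set. One of them gives a 20.7 kcal/mol barrier at ωB97X-D/def2-TZVP//B3LYP-D3(BJ)/def2-SVP in the gas phase, in electronic energy, above the separated molecules. The other gives a 19.1 kcal/mol barrier at ωB97M-V/def2-TZVP//B3LYP-D3(BJ)/def2-SVP in the gas phase, in electronic energy, above the separated molecules.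

Now the other end of the path, the product against the two reactants, level by level in the same order. I start from a reaction energy of -30.1 kcal/mol at B3LYP-D3(BJ)/def2-SVP in the gas phase, in electronic energy, between the separate, relaxed molecules of the two sides. The pair comes next, with a reaction energy of -38.3 kcal/mol at M06-2X/6-31G(d)//B3LYP-D3(BJ)/def2-SVP in the gas phase, in electronic energy, between the separate, relaxed molecules of the two sides. Its second member gives a reaction energy of -35.0 kcal/mol at M06-2X/6-311+G(d,p)//B3LYP-D3(BJ)/def2-SVP in the gas phase, in electronic energy, between the separate, relaxed molecules of the two sides. Then I write down a reaction energy of -30.8 kcal/mol at ωB97X-D/def2-TZVP//B3LYP-D3(BJ)/def2-SVP in the gas phase, in electronic energy, between the separate, relaxed molecules of the two sides. The final level gives a reaction energy of -34.2 kcal/mol at ωB97M-V/def2-TZVP//B3LYP-D3(BJ)/def2-SVP in the gas phase, in electronic energy, between the separate, relaxed molecules of the two sides.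

Last, I set each barrier against the one from the level that produced the geometries, keeping the same order. The pair comes first. Set against B3LYP-D3(BJ)/def2-SVP, M06-2X/6-31G(d)//B3LYP-D3(BJ)/def2-SVP raises the barrier, counted from the separated molecules, by 4.2 kcal/mol; both barriers are in electronic energy in the gas phase. Set against B3LYP-D3(BJ)/def2-SVP, M06-2X/6-311+G(d,p)//B3LYP-D3(BJ)/def2-SVP raises the barrier, counted from the separated molecules, by 5.9 kcal/mol; both barriers are in electronic energy in the gas phase. Then the two remaining levels. Set against B3LYP-D3(BJ)/def2-SVP, ωB97X-D/def2-TZVP//B3LYP-D3(BJ)/def2-SVP raises the barrier, counted from the separated molecules, by 8.5 kcal/mol; both barriers are in electronic energy in the gas phase. Set against B3LYP-D3(BJ)/def2-SVP, ωB97M-V/def2-TZVP//B3LYP-D3(BJ)/def2-SVP raises the barrier, counted from the separated molecules, by 6.9 kcal/mol; both barriers are in electronic energy in the gas phase.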